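How far along its path does the saddle point of this step lie, and does the step go with its class?

Let us take the drawing and read off what sits on the reacting atoms: `CC(C)(C)O[C:4]1=[CH:6][C:1](=O)[C@@H:9]1C#N>>CC(C)(C)O/[C:4]([CH:6]=[C:1]=O)=[CH:9]/C#N`. On the left, C4 bears a tert-butoxy group, joined through its oxygen. C9 bears a cyano group and one hydrogen. C1 is a carbonyl carbon, bonded to C6 and C9 besides its oxygen, and C6 bears one hydrogen. The tert-butoxy group and the cyano group thus stand on neighbouring atoms, C4 and C9, and the carbonyl carbon C1 is the other neighbour of C9.

The step drawn here, read from left to right, is an electrocyclic ring opening of a cyclobutenone to a vinylketene.

Now the account of the step, structure by structure. The reactant holds a ring of four carbon atoms. Going round it, we meet C4, C6, C1 and C9, and C9 is bonded back to C4. In the drawing, C6-C4 is the double bond of the ring, and C1-C6, C1-C9 and C4-C9 are single bonds. C9 is drawn as a stereocentre, with its four different neighbours: C1, C4, the cyano carbon and the hydrogen.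

The product on the right is an open chain. Reading along it from the oxygen of the carbonyl group, we meet C1, C6, C4 and C9, and the cyano group ends the chain. C1 is now a ketene carbon, with one double bond to oxygen and one to C6. C4 still bears the tert-butoxy group, and C9 still bears the cyano group and its hydrogen, now as an alkene carbon.

One bond breaks between the two drawings: C1-C9 breaks, and the ring opens there. The other three bonds of the ring stay in place and change their order. C1-C6 rises to a double bond. C4-C9 rises to a double bond. C6-C4 drops to a single bond. C4 keeps its three neighbours, and C6 keeps its three as well. C1 and C9 each give up one neighbour, each other. Reactant and product are isomers, and both are drawn neutral.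

Energies are electronic, at B3LYP-D3(BJ)/def2-SVP in the gas phase, counted from the minimum at the reactant end of the path; how far a bond has come means the share made of its change in Wiberg bond order between the path's two ends. This step's barrier is 19.7 kcal/mol and its reaction energy -0.8 kcal/mol. The saddle point has C1-C9 at 2.20 Å (bond order 0.34). The breaking bond has come 63% of its way at the saddle point; the 632 steps of its class computed alike show a median of 59%, eight of ten between 56% and 63%: this step lies at the upper edge of that span, within a point of its end. Up to a reaction energy of -1.5 kcal/mol, their median, these steps make up the half with the lower reaction energies, with saddle points at a median of 58%; the other half at 60%: in this class the bonds have come less far at the saddle points of the steps with the lower reaction energies; this step is of the half with the higher reaction energies. Three classes computed alike, in the order of their median reaction energies, each with that median and with the median of how far the bonds have come at its saddle points: a 1,3-dipolar cycloaddition of an azimine to an alkyne, 158 steps: -51.5 kcal/mol, 30%; a hetero-Diels-Alder reaction of a diene with a heterodienophile, 614 steps: -15.4 kcal/mol, 43%; this step's class, 632 steps: -1.5 kcal/mol, 59%. On a next step of this step's class allow for 4 points to either side of the class's median: eight of ten or more of its steps lie within that; less far the lower that next step's reaction energy. B3LYP-D3(BJ)/def2-SVP puts this step's reaction energy too low: on the same geometries ωB97M-V/def2-TZVP gives +2.2 kcal/mol. Whether the step is uphill or downhill therefore depends on the level. At ωB97M-V/def2-TZVP the median reaction energy for this step's class would be about 0 kcal/mol in place of -1.5 kcal/mol.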